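`N#Cc1ccc([C@H:9]([CH:5]=[CH2:1])[O:3][C:2]#[N:8])cc1`

Let us start with the ring of six atoms that the reacting atoms form at the saddle point: C1, C5, C9, O3, C2 and N8. We draw the starting cyanate `N#Cc1ccc([C@H:9]([CH:5]=[CH2:1])[O:3][C:2]#[N:8])cc1` on the left of the board. C9 carries the aryl group with its cyano group, the vinyl group C5-C1, and the oxygen O3, which leads on to C2 and N8. On the right we draw `N#Cc1ccc(/[CH:9]=[CH:5]\[CH2:1][N:8]=[C:2]=[O:3])cc1`.

Now we read the changes off the two drawings. N8-C1 forms. O3-C9 breaks. C9-C5 rises to a double bond, and C5-C1 drops to a single bond. In the cyanate unit, C2-O3 rises to a double bond, while the triple bond N8-C2 is drawn as a double bond in the product. One bond forms and one breaks, all in the same step.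

The saddle point and the minima on both sides of it are optimised at B3LYP-D3(BJ)/def2-SVP; the two other levels we have are single points on those geometries. What we want to know is this: how high is the barrier, and how far does the number depend on the level that we name with it? What does each of the other two levels do to it?

We need a convention before any energy goes on the board: unless something else is named, an energy here is an electronic energy at B3LYP-D3(BJ)/def2-SVP in the gas phase, and a barrier is counted from the minimum at the reactant end of the path.

We take the shifts to begin with, level by level. Set against B3LYP-D3(BJ)/def2-SVP, M06-2X/6-31G(d)//B3LYP-D3(BJ)/def2-SVP raises the barrier, counted from the minimum at the reactant end of the path, by 8.9 kcal/mol, both in electronic energy in the gas phase. Turning to the third level, set against B3LYP-D3(BJ)/def2-SVP, PBE0-D3(BJ)/def2-SVP//B3LYP-D3(BJ)/def2-SVP raises the barrier, counted from the minimum at the reactant end of the path, by 3.6 kcal/mol, both in electronic energy in the gas phase.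

Now we write the barriers themselves under the arrow, in the same order of levels: with the saddle point and the minima on both sides kept as optimised at B3LYP-D3(BJ)/def2-SVP, the barrier in electronic energy above the minimum at the reactant end of the path in the gas phase comes to 11.1 kcal/mol at B3LYP-D3(BJ)/def2-SVP, 20.0 kcal/mol at M06-2X/6-31G(d) and 14.7 kcal/mol at PBE0-D3(BJ)/def2-SVP.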